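I start at the reactant end, with every bond as drawn. One partner is `c1coc([C:8]([CH:9]=[CH2:5])=[O:7])c1`, a furyl ketone that carries a vinyl group. The other is `C1C[CH:1]=[CH:3]O1`, a five-membered ring with one oxygen and one double bond. The product is `c1coc([C:8]2=[CH:9][CH2:5][C@H:1]3CCO[C@H:3]3[O:7]2)c1`.

I trace the atoms. In the ketone, C5 is the methylene end of the vinyl group. C9 is its neighbour. C8 is the carbonyl carbon, and it holds the furyl ring. O7 is the carbonyl oxygen. So the chain I care about runs C5, C9, C8, O7. In the cyclic partner, C1 and C3 share the double bond. C3 is the carbon bonded to the ring oxygen.

Now the bookkeeping. C5-C1 forms. O7-C3 forms. C9-C8 rises to a double bond. C5-C9 drops to a single bond. C8-O7 drops to a single bond. C1-C3 drops to a single bond. The reacting atoms make a ring of six at the transition state, and its shape is exo.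

What is open? Where on the path does the transition state lie? How high is it? Do the two new bonds change together or one after the other?

I need conventions in place. For energies, energies are given in electronic energy at B3LYP-D3(BJ)/def2-SVP in the gas phase, unless something else is named, and a barrier is counted from the complex of the two partners. For bonding, the bond orders are of Wiberg's kind, in the IAO basis and the charges are IAO charges.

I walk forward to the top of the profile. There I look at the two gaps that have to close, carbon to carbon and oxygen to carbon. The calculation finds that at 38% of the stretch of the path in which the bonds change the electronic energy at B3LYP-D3(BJ)/def2-SVP in the gas phase is 20.3 kcal/mol above the complex of the two partners, with C5-C1 at 2.04 Å (bond order 0.47), O7-C3 at 2.32 Å (0.19). That is the saddle point itself: the transition state comes at 38% of the stretch of the path in which the bonds change.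

The height is next. The climb comes out as a 20.3 kcal/mol barrier in electronic energy above the complex of the two partners at B3LYP-D3(BJ)/def2-SVP in the gas phase. A second treatment of the same geometries yields a 24.6 kcal/mol barrier in electronic energy above the complex of the two partners at ωB97M-V/def2-TZVP//B3LYP-D3(BJ)/def2-SVP in the gas phase.

I move on, toward the product end. I keep my eye on the same two contacts, and on where the energy now stands against the complex. In the computed path, at 97% of the stretch of the path in which the bonds change the electronic energy at B3LYP-D3(BJ)/def2-SVP in the gas phase is 11.7 kcal/mol below the complex of the two partners, with C5-C1 at 1.54 Å (bond order 0.98), O7-C3 at 1.61 Å (0.79).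

One question is left, the sequence of the two new bonds. I take each by its midpoint. On the carbon side, C5-C1 is half changed at 39% of the stretch of the path in which the bonds change. On the oxygen side, O7-C3 is half changed at 64% of that stretch. Is there any stop between them? Here the path runs in one stage. As for the sequence, along the path O7-C3 lags behind C5-C1.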